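I start with what is drawn. One molecule is `Clc1ccc(/[CH:2]=[S+:3]/[O-:1])cc1`. C2 carries a para-chlorophenyl ring and one hydrogen. C2 is double-bonded to S3. S3 carries a formal plus charge and is bonded to O1, which carries a formal minus charge. The other molecule is `Br[C:6]#[CH:5]`. Its two carbons differ: C6 bears the bromine and C5 bears the hydrogen. A triple bond joins them.

What has to happen? C2 and O1 are the two ends of a three-atom chain. Each end must find one carbon of the alkyne. I see two ways to do that, and I write both down.

In the substituted carbon at carbon path, C2-C6 forms and O1-C5 forms: `Clc1ccc(/[CH:2]=[S+:3]/[O-:1])cc1.Br[C:6]#[CH:5]>>Clc1ccc([C@@H:2]2[S:3][O:1][CH:5]=[C:6]2Br)cc1`. The bromine then stands on the ring carbon bonded to C2, and the product is `Clc1ccc([C@@H:2]2[S:3][O:1][CH:5]=[C:6]2Br)cc1`. In the substituted carbon at oxygen path, C2-C5 forms and O1-C6 forms: `Clc1ccc(/[CH:2]=[S+:3]/[O-:1])cc1.Br[C:6]#[CH:5]>>Clc1ccc([C@H:2]2[S:3][O:1][C:6](Br)=[CH:5]2)cc1`. The bromine then stands on the ring carbon bonded to O1, and the product is `Clc1ccc([C@@H]2C=C(Br)OS2)cc1`.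

Both products hold a ring of five atoms: C2, S3, O1 and the two alkyne carbons. C2-S3 drops to a single bond on each path. The triple bond ends as a double bond in each product.

What would one guess from the structures alone? The forecaster thought that C2 would be the nucleophilic end of the chain. The forecaster reasoned that C5 would have the larger coefficient in the empty orbital of the alkyne, and that the best orbital match would pair C2 with C5 and O1 with C6. The forecaster argued that sending C6 to C2 would put the bromine and the aryl ring side by side. The forecaster expected that the substituted carbon at oxygen path would have the lower barrier.

What follows is electronic energy at ωB97M-V/def2-TZVP on geometries from B3LYP-D3(BJ)/def2-SVP in the gas phase wherever nothing else is named, with each barrier counted from the separated molecules. The blind forecast that the substituted carbon at oxygen path would have the lower barrier does not hold: the barrier in electronic energy above the separated molecules at ωB97M-V/def2-TZVP//B3LYP-D3(BJ)/def2-SVP in the gas phase on the substituted carbon at carbon path, 18.6 kcal/mol, and that on the substituted carbon at oxygen path, 19.3 kcal/mol, are about the same.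

I take the two saddle points one at a time. By bond order is meant the Wiberg bond order in the IAO basis, at B3LYP-D3(BJ)/def2-SVP.

I begin with the substituted carbon at carbon path. Its new bonds are C2-C6 and O1-C5. The optimised structure has lengths of 2.32 Å for C2-C6 and 2.09 Å for O1-C5 at the transition state of the substituted carbon at carbon path. C2-C6 stands at 28% of its change in bond order, and O1-C5 stands at 27% of its change in bond order. C2-C6 and O1-C5 are about equally far along at the transition state of the substituted carbon at carbon path.

I turn to the substituted carbon at oxygen path. Its new bonds are C2-C5 and O1-C6. Here the saddle point shows lengths of 2.21 Å for C2-C5 and 2.19 Å for O1-C6 at the transition state of the substituted carbon at oxygen path. C2-C5 stands at 32% of its change in bond order, and O1-C6 stands at 24% of its change in bond order.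

How do the two barriers stand against each other? The barrier in electronic energy above the separated molecules at ωB97M-V/def2-TZVP//B3LYP-D3(BJ)/def2-SVP in the gas phase of the substituted carbon at oxygen path and that of the substituted carbon at carbon path lie 0.7 kcal/mol apart, which counts as about the same. The substituted carbon at carbon path and the substituted carbon at oxygen path lie too close to name a winner.

Where on the path do the two saddle points sit? The transition state is early in both paths.

Next I set the two ring products side by side. The reaction energy in electronic energy between the separate, relaxed molecules of the two sides at ωB97M-V/def2-TZVP//B3LYP-D3(BJ)/def2-SVP in the gas phase on the substituted carbon at carbon path, -57.0 kcal/mol, and that on the substituted carbon at oxygen path, -56.7 kcal/mol, are about the same.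

One more pair of barriers remains. The barrier in electronic energy above the separated molecules at B3LYP-D3(BJ)/def2-SVP in the gas phase on the substituted carbon at carbon path, 8.8 kcal/mol, is lower than that on the substituted carbon at oxygen path, 10.8 kcal/mol.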